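`O=[C:1]([CH:9]=[N+:7]=[N-:4])[CH2:3]CC1CCCC1`

The bonds to deal with are C3-C9, which has to be made, and C3-C1 and C9-N7, which have to be broken, in this reaction: `O=[C:1]([CH:9]=[N+:7]=[N-:4])[CH2:3]CC1CCCC1>>[N:4]#[N:7].O=[C:1]=[CH:9][CH2:3]CC1CCCC1`. The step drawn here, read from left to right, is a Wolff rearrangement.

On the left stands one molecule, a diazoketone. Its carbonyl carbon C1 holds the oxygen, the methylene carbon C3 and the diazo carbon C9. C9 carries one hydrogen and the chain of N7 and N4, with the formal plus charge on N7 and the formal minus charge on N4. C3 carries two hydrogens and is joined to one further methylene group. That group is bonded to a cyclopentane ring. On the right stand two molecules. One is dinitrogen, N4 and N7 alone, joined by a triple bond where the left side draws a double bond, with no formal charge on either atom. The other is a ketene, in which C1 holds the oxygen and a double bond to C9. C3 passes from C1 to C9, and C9 gives up N7 in the same step. C1-C9 rises to a double bond. C9 now carries its hydrogen and C3 beside C1.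

One set of geometries, optimised at B3LYP-D3(BJ)/def2-SVP, serves both levels; reaction energies are differences between the separate, relaxed molecules of the two sides; the energies are electronic, in the gas phase. This step's reaction energy is -24.0 kcal/mol at B3LYP/def2-SVP and -21.5 kcal/mol at B3LYP-D3(BJ)/def2-SVP: a shift of +2.5 kcal/mol. Within the class, over 110 counted steps, shifts run from +2.1 kcal/mol to +3.8 kcal/mol in eight cases of ten, with a median of +3.0 kcal/mol; this step, one of those counted, lies inside that span. For a further step of this class, the estimate of the reaction energy at B3LYP-D3(BJ)/def2-SVP is the value at B3LYP/def2-SVP plus 3.0 kcal/mol, usually to within 0.9 kcal/mol (how far that span reaches from its median); it is the shift's spread that the margin measures: how near either level comes to the true value is another matter. For this step the rule yields -24.0 kcal/mol plus 3.0 kcal/mol, that is -21.0 kcal/mol; the value computed at B3LYP-D3(BJ)/def2-SVP is -21.5 kcal/mol; the difference, 0.5 kcal/mol, is inside the margin.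

How often such an estimate holds was counted on some computed cases of the class; for further cases it may hold less often.

On the same geometries the more reliable ωB97M-V/def2-TZVP gives this step a reaction energy of -32.4 kcal/mol.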